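The question is what happens to the reaction `C[C:5](C)=[CH2:9].Fc1c(F)c(F)c([C:3](=[O:1])[O:6][OH:10])c(F)c1F>>C[C:5]1(C)[CH2:9][O:10]1.Fc1c(F)c(F)c([C:3]([OH:1])=[O:6])c(F)c1F` when the pentafluorophenyl group on C3 is exchanged for 4-chlorophenyl, as in `O=C(OO)c1ccc(Cl)cc1`.

The answer starts from the drawing. In the alkene `C[C:5](C)=[CH2:9]`, C5 carries two methyl groups and C9 is a methylene end. In the peroxyacid `Fc1c(F)c(F)c([C:3](=[O:1])[O:6][OH:10])c(F)c1F`, C3 carries the ring, the carbonyl oxygen O1 and O6; O6 is bonded to O10, and O10 carries H10. Three bonds form: C9-O10, C5-O10 and H10-O1. Two break: O10-H10 and O10-O6. C3-O1 drops to a single bond, O6-C3 rises to a double bond and C9-C5 drops to a single bond. The group that varies stands on C3, and C3 keeps its three neighbours. It sits next to O1, which takes up H10, and next to O6, which gives up O10. The alkene is the same in both members.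

The forecaster reasoned that the peroxyacid should act as an electrophile toward the alkene. It reasoned that withdrawing groups on the acyl part should make O10 poorer in electrons and weaken the oxygen-oxygen bond. The forecaster judged that a para chlorine would be a modest withdrawer. The forecaster argued that five fluorines would pull harder by induction and would make the ring a poorer donor into the carbonyl. The forecaster expected the pentafluorophenyl member to have the lower barrier and guessed a gap between the two.

Here the level is ωB97M-V/def2-TZVP//B3LYP-D3(BJ)/def2-SVP in the gas phase, energies are told in electronic energy and a barrier is measured from the separated molecules, save where something else is named. On the direction, the blind forecast that the pentafluorophenyl member would have the lower barrier holds: the barrier in electronic energy above the separated molecules at ωB97M-V/def2-TZVP//B3LYP-D3(BJ)/def2-SVP in the gas phase for the pentafluorophenyl member, 17.3 kcal/mol, is lower than that for the 4-chlorophenyl member, 19.8 kcal/mol. The barrier in electronic energy above the separated molecules at ωB97M-V/def2-TZVP//B3LYP-D3(BJ)/def2-SVP in the gas phase of the pentafluorophenyl member lies 2.5 kcal/mol below that of the 4-chlorophenyl member. The blind forecast of 2.5 kcal/mol for the gap by which the pentafluorophenyl member would lie below the other, both barriers taken in electronic energy above the separated molecules at ωB97M-V/def2-TZVP//B3LYP-D3(BJ)/def2-SVP in the gas phase, came out exactly right, which counts as a hit.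

The transition state of each member comes next. Charges are IAO charges and bond orders are Wiberg bond orders in the IAO basis, at B3LYP-D3(BJ)/def2-SVP. The transition state is early in both members. C3 is bonded to O6 and O1, and the bonds on these two oxygens are O10-O6 and H10-O1. O10-O6 is further along than H10-O1 at the transition state of the pentafluorophenyl member, and O10-O6 is further along than H10-O1 at the transition state of the 4-chlorophenyl member.

Then O10-H10, set against the other bonds at O10. O10-O6 is further along than O10-H10 at the transition state of the pentafluorophenyl member, C9-O10 is further along than O10-H10 at the transition state of the pentafluorophenyl member, and at the transition state of the pentafluorophenyl member, C5-O10 is further along than O10-H10. The 4-chlorophenyl member reads in the same terms: O10-O6 is further along than O10-H10 at the transition state of the 4-chlorophenyl member, C9-O10 is further along than O10-H10 at the transition state of the 4-chlorophenyl member, and at the transition state of the 4-chlorophenyl member, O10-H10 is less advanced than C5-O10.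

The two members are about the same in the mean share of their change in bond order that the several forming and breaking bonds have made, the charge on C9, the charge on C5, the charge on O10, the charge on H10 and the synchronicity, all at the transition state. The oxygens on C3 remain to be looked at. The charge on O1 at the transition state of the pentafluorophenyl member, -0.49 e, is more positive than that at the transition state of the 4-chlorophenyl member, -0.52 e. The neighbouring oxygen appears as O6 with a charge of -0.32 e at the transition state of the pentafluorophenyl member and as O6 with a charge of -0.34 e at the transition state of the 4-chlorophenyl member.

Both members end in the epoxide `CC1(C)CO1` and a carboxylic acid that still bears its ring; the reaction energy in electronic energy between the separate, relaxed molecules of the two sides at ωB97M-V/def2-TZVP//B3LYP-D3(BJ)/def2-SVP in the gas phase for the 4-chlorophenyl member, -52.0 kcal/mol, and that for the pentafluorophenyl member, -52.5 kcal/mol, are about the same.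

One pair of barriers remains, taken at the level of the geometries. The barrier in electronic energy above the separated molecules at B3LYP-D3(BJ)/def2-SVP in the gas phase for the pentafluorophenyl member, 7.3 kcal/mol, is lower than that for the 4-chlorophenyl member, 9.5 kcal/mol.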